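Bonds to make and break, by atom label, straight from the drawing: `C=[C:1](C)[N:9](OC)[CH2:5][NH2:2]>>C=[C:1](C)[NH2:2].CO[N:9]=[CH2:5]`. In this step a carbon-nitrogen bond forms, two carbon-nitrogen bonds break and a carbon-nitrogen single bond becomes a double bond; the steps of its class, steps that start from one molecule, taken from a public data set and computed anew, all share this pattern of bonds between the same elements. The class takes in which changing bonds share an atom and leaves out all else in a structure; in size the members go up to 10 non-hydrogen atoms.

C1-N2 has to form; N9-C1 and C5-N2 have to break. The reactant is one neutral open-chain molecule, with no ring and no formal charge anywhere. N9 is its hub: three single bonds, one to C1, one to C5 and one to the oxygen of a methoxy group. C1 is an alkene carbon, carrying a methyl group and a double bond to a terminal methylene. C5 is a methylene between two nitrogens, N9 and N2. N2 is the end of the chain, a primary amino group with two hydrogens. Both C1 and C5 are bonded to N9 in the reactant, so N2 passes from one neighbour of N9 to the other. The reacting atoms are C1, N2, C5 and N9, and at the saddle point they form a ring of four atoms. The one molecule comes apart into two: an enamine, `C=[C:1](C)[NH2:2]`, with N2 now on C1, and an imine, `[CH2:5]=[N:9]OC`, whose new C5-N9 double bond joins a methylene end to a nitrogen bearing the methoxy group.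

Counted from the minimum at the reactant end of the path: electronic energies, gas phase, geometries from B3LYP-D3(BJ)/def2-SVP throughout. Between B3LYP-D3(BJ)/def2-SVP and ωB97M-V/def2-TZVP this step's barrier moves by -1.1 kcal/mol: from 68.0 kcal/mol to 66.9 kcal/mol. The class's own record, 162 steps computed alike: a median move of +0.1 kcal/mol, eight of ten from -2.4 kcal/mol to +4.5 kcal/mol: this step lies inside that span. The class's median move is small, +0.1 kcal/mol, so it is the allowance that counts; what carries over to a next step computed alike is the barrier at B3LYP-D3(BJ)/def2-SVP plus the class's median, with an allowance of 4.4 kcal/mol, as an estimate of the barrier at ωB97M-V/def2-TZVP: eight of ten or more of the counted steps lay inside. Taken as it is, this step's barrier at B3LYP-D3(BJ)/def2-SVP misses the one at ωB97M-V/def2-TZVP by 1.1 kcal/mol; adding the median gives 68.1 kcal/mol and leaves 1.2 kcal/mol: within the allowance; on this step the median added makes the miss larger, not smaller. This step belongs to the 162 steps counted.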